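`Fc1c(F)c(F)c([C@@H:9]2[CH:2]=[CH:3][CH2:6][N:4]=[N:5]2)c(F)c1F`

The bonds to look for are C9-N5 and C6-N4 in `Fc1c(F)c(F)c([C@@H:9]2[CH:2]=[CH:3][CH2:6][N:4]=[N:5]2)c(F)c1F>>Fc1c(F)c(F)c(/[CH:9]=[CH:2]\[CH:3]=[CH2:6])c(F)c1F.[N:4]#[N:5]`. As drawn, from left to right, this step is a retro-Diels-Alder loss of dinitrogen from a 3,6-dihydropyridazine to a diene. The reactant holds a six-membered ring of four carbons and two nitrogens, running C9, C2, C3, C6, N4, N5, with N5 bonded back to C9. C2 and C3 share the carbon-carbon double bond of that ring, and N4 and N5 share its nitrogen-nitrogen double bond. C9 bears one hydrogen and a pentafluorophenyl group, and it is the one stereocentre of the reactant, drawn as a single enantiomer. C6 is a methylene carbon with two hydrogens. Of the four carbons in the ring, only C9 carries a group other than hydrogen. Both C9-N5 and C6-N4 break, and the drawing has no new link between atoms that were apart. N4 and N5 leave as dinitrogen, in which N4-N5 is a triple bond. The four carbons remain as an open chain. C9-C2 rises to a double bond, C3-C6 rises to a double bond, and C2-C3 drops to a single bond. C6 is now the terminal methylene of the diene, and C9 stands at the other end of the chain with the pentafluorophenyl group. Across C9-C2 the drawing puts that group and C3 on the same side, a cis double bond, and the product has no stereocentre. Barriers are told in electronic energy, at B3LYP-D3(BJ)/def2-SVP; a solvent model enters by single points alone, on the geometries optimised in the gas phase; as its zero a barrier has the reactant at its lowest located minimum. For this step the calculation gives a barrier of 11.3 kcal/mol in a conductor-like polarizable continuum model of acetonitrile and of 11.8 kcal/mol in the SMD (solvation model based on density) continuum model of acetonitrile, a shift of +0.5 kcal/mol with the change of model. With 345 steps of this class counted, the barrier shifts by a median of +0.7 kcal/mol, in eight of ten steps by +0.5 kcal/mol to +0.9 kcal/mol; this step is one of the counted; it lies at the lower edge of that span. Should a further step of the class come up, the class's rule gives that step's barrier in the SMD model of acetonitrile as the one in the conductor-like model of acetonitrile plus 0.7 kcal/mol; the margin on that is 0.2 kcal/mol, the farthest that the span runs from its median; no error of a continuum model is in that margin, only the spread of the shift. Carried out on this step, the rule gives 11.3 kcal/mol plus 0.7 kcal/mol, that is 12.0 kcal/mol, while the SMD model of acetonitrile gives 11.8 kcal/mol, a distance of 0.2 kcal/mol, inside the margin; had nothing been added, 0.5 kcal/mol would lie between the two.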